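A: Look at the groups around the reacting atoms in `COC(=O)[C:5]1=[CH:3][C@@:4](C)([C:6](=O)OC)[CH:8]=[CH:9]1>>COC(=O)[C:5]1=[CH:9][CH:8]=[C:4](C)[C@@H:3]1[C:6](=O)OC`. C4 carries a methyl group and an ester group, attached through its carbon C6. C3, next to C4, bears one hydrogen. C5, next to C3, carries another ester group.

B: Which bonds have to change?

A: C6-C4 breaks and C6-C3 forms in the same step. Around the ring, C3-C5 drops to a single bond and C5-C9 rises to a double bond. C9-C8 drops to a single bond and C4-C8 rises to a double bond.

A: As drawn, from left to right, this step is a [1,5]-sigmatropic shift of an acyl group around a cyclopentadiene ring.

B: How high is the saddle point for this shift? Which kind of energy are we quoting, and from which zero is it counted?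

A: Let me fix the convention: unless something else is named, an energy here is an electronic energy at ωB97M-V/def2-TZVP on geometries from B3LYP-D3(BJ)/def2-SVP in the gas phase, and a barrier is counted from the reactant at its lowest located minimum. The shift of C6 faces a barrier in electronic energy above the reactant at its lowest located minimum at ωB97M-V/def2-TZVP//B3LYP-D3(BJ)/def2-SVP in the gas phase that comes to 27.9 kcal/mol.

B: Now add the zero-point energy. Where does the saddle point stand?

A: The step shows a barrier in electronic energy with zero-point energy above the reactant at its lowest located minimum at ωB97M-V/def2-TZVP//B3LYP-D3(BJ)/def2-SVP in the gas phase that comes to 26.5 kcal/mol.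

B: And the enthalpy?

A: Here the step has a barrier in enthalpy above the reactant at its lowest located minimum at ωB97M-V/def2-TZVP//B3LYP-D3(BJ)/def2-SVP in the gas phase that comes to 26.4 kcal/mol.

B: What about free energy?

A: The calculation arrives at a barrier in free energy (harmonic, 1 atm) above the reactant at its lowest located minimum at ωB97M-V/def2-TZVP//B3LYP-D3(BJ)/def2-SVP in the gas phase that comes to 27.1 kcal/mol. Going from electronic energy to free energy (harmonic, 1 atm) at B3LYP-D3(BJ)/def2-SVP in the gas phase moves the barrier, counted from the reactant at its lowest located minimum, by 0.8 kcal/mol, which counts as about the same.

B: What happens when the low modes are treated differently?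

A: The step then has a barrier in free energy (low modes after Grimme, 1 atm) above the reactant at its lowest located minimum at ωB97M-V/def2-TZVP//B3LYP-D3(BJ)/def2-SVP in the gas phase that comes to 26.7 kcal/mol. Going from electronic energy to free energy (low modes after Grimme, 1 atm) at B3LYP-D3(BJ)/def2-SVP in the gas phase lowers the barrier, counted from the reactant at its lowest located minimum, by 1.2 kcal/mol.

B: And the standard state?

A: For a dissolved species, the standard state is the reference concentration at which its free energy is quoted. The step shows a barrier in free energy (harmonic, 1 M) above the reactant at its lowest located minimum at ωB97M-V/def2-TZVP//B3LYP-D3(BJ)/def2-SVP in the gas phase that comes to 27.1 kcal/mol. Beside it stands a barrier in free energy (low modes after Grimme, 1 M) above the reactant at its lowest located minimum at ωB97M-V/def2-TZVP//B3LYP-D3(BJ)/def2-SVP in the gas phase that comes to 26.7 kcal/mol.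

B: Is there another place to start the count?

A: The minimum at the reactant end of the path is a starting point of its own. Counted from there, the step has a barrier in electronic energy above the minimum at the reactant end of the path at ωB97M-V/def2-TZVP//B3LYP-D3(BJ)/def2-SVP in the gas phase that comes to 27.9 kcal/mol.

B: Where does the step lead?

A: It ends with a -5.5 kcal/mol reaction energy in electronic energy between the minima at the two ends of the path at ωB97M-V/def2-TZVP//B3LYP-D3(BJ)/def2-SVP in the gas phase. The path also has a -7.1 kcal/mol reaction energy in electronic energy between the minima at the two ends of the path at B3LYP-D3(BJ)/def2-SVP in the gas phase.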